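Student: How does this ketene close its ring, and how high is the climb?

Tutor: Start with the drawing: `COC(=O)[C:7](/[CH:5]=[CH:2]\[CH:4]=[CH:6]\C)=[C:3]=O>>COC(=O)[C:7]1=[CH:5][CH:2]=[CH:4][C@@H:6](C)[C:3]1=O`. C3 is the ketene carbon that holds the oxygen, and it is doubly bonded to C7. C7 carries the methyl ester group and the chain of C5, C2, C4 and C6. C6, at the end of that chain, carries a methyl group and one hydrogen. One new bond is needed: C3-C6 forms. The product, as drawn, holds a six-membered ring. Around that ring the double bonds shift: C3-C7 drops to a single bond, C7-C5 rises to a double bond, C5-C2 drops to a single bond, C2-C4 rises to a double bond, and C4-C6 drops to a single bond.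

The step drawn here, read from left to right, is a six-electron ring closure of a dienylketene to a cyclohexa-2,4-dienone.

Now the open questions. How long is the new bond at the saddle point, and how far has it come? Bond orders are Wiberg bond orders in the IAO basis and charges are IAO charges, at B3LYP-D3(BJ)/def2-SVP. The optimised structure has C3-C6 measuring 2.16 Å at the transition state, to be set beside C3-C6 measuring 1.54 Å at the product end of the path. C3-C6 stands at 32% of its change in bond order at the transition state. Where on the path does that place the structure, and do the bonds change in a single sweep? The saddle point is early, and along the path the bonds change in one stage.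

What do the two carbons of the new bond carry? The calculation places 0.48 e on C3 at the reactant end of the path and -0.12 e on C6. At the saddle point they carry 0.40 e on C3 at the transition state and -0.16 e on C6.

How high is the barrier, then? The setting, unless another is named: electronic energy, ωB97X-D/def2-TZVP//B3LYP-D3(BJ)/def2-SVP, the gas phase; a barrier is measured from the minimum at the reactant end of the path. The climb comes out as an 11.6 kcal/mol barrier at ωB97X-D/def2-TZVP//B3LYP-D3(BJ)/def2-SVP in the gas phase, in electronic energy, above the minimum at the reactant end of the path. And where does the step end? It ends with a -20.5 kcal/mol reaction energy at ωB97X-D/def2-TZVP//B3LYP-D3(BJ)/def2-SVP in the gas phase, in electronic energy, between the minima at the two ends of the path.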